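As drawn, a phenyl ring with a nitro group sits on the imine nitrogen, and a diazo group sits on the carbon next to the imine carbon: `O=[N+]([O-])c1ccc(/[N:2]=[CH:4]/[CH:7]=[N+:1]=[N-:8])cc1>>O=[N+]([O-])c1ccc(-[n:2]2[n:8][n:1][cH:7][cH:4]2)cc1`. As drawn, from left to right, this step is a ring closure of an alpha-diazoimine to a 1,2,3-triazole.

On the left, N2 is that imine nitrogen and C4 the imine carbon, with one hydrogen. C7 is the diazo carbon, also with one hydrogen. N1, the inner diazo nitrogen, has a formal plus charge, and N8, the end nitrogen, has a formal minus charge and carries no substituent. The nitro group stands on the ring carbon opposite the one bonded to N2. The five atoms N2, C4, C7, N1 and N8 form an open chain, with N2 and N8 at its ends. On the right stands the triazole, a five-membered ring of three nitrogens and two carbons, with the nitrophenyl group on N2. The two molecules are isomers: every atom on the left reappears on the right. One new bond is drawn: N2-N8 forms and closes the ring, and no bond breaks. N2 has two neighbours on the left and three on the right; N8 has one on the left and two on the right. Written with localised double bonds, the ring has N2-C4 as a single bond, where N2-C4 and C7-N1 each drop to a single bond and C4-C7 rises to a double bond. The formal charges on N1 and N8 are gone on the right.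

The level is B3LYP-D3(BJ)/def2-SVP in the gas phase, for geometries and harmonic frequencies too; each reaction energy is the difference between the minima at the two ends of the path: what the product side has, less what the reactant side has; in this class one molecule becomes another. In electronic energy the reaction energy is -15.8 kcal/mol, with zero-point energy -13.6 kcal/mol: this step's correction comes to +2.2 kcal/mol. The correction is a change in zero-point energy, the energy that every vibration keeps even at absolute zero: as many molecules leave as entered, and what changes is how stiff the vibrations are. Across all classes, over 550 computed steps in which one molecule becomes another (none larger than 23 non-hydrogen atoms), around a median of +0.3 kcal/mol, four in five of the corrections lie from -1.0 kcal/mol to +2.1 kcal/mol; for a step whose class is not counted, that gives: the electronic reaction energy as it stands, margin 1.8 kcal/mol. Narrowed to this class (38 counted steps) the median correction is +2.0 kcal/mol and four in five fall between +2.0 kcal/mol and +2.2 kcal/mol; this step's own correction lies at the upper end of that range. Knowing the class sharpens the estimate: add 2.0 kcal/mol to the electronic reaction energy of a further step to reach the one with zero-point energy, margin 0.2 kcal/mol, that range's farthest reach from its median; neither margin says how accurate a reaction energy is at this level: each measures the spread of the correction. This step by the coarser rule: -15.8 kcal/mol unchanged, against -13.6 kcal/mol from the calculation, a gap of 2.2 kcal/mol, outside that rule's margin of 1.8 kcal/mol. With the class known, -15.8 kcal/mol plus 2.0 kcal/mol comes to -13.8 kcal/mol, which leaves 0.2 kcal/mol to the computed -13.6 kcal/mol, inside the class's margin of 0.2 kcal/mol; on this step the class's rule is the closer of the two.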